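What can a drawing settle, and what has to wait for a number? The first reaction is drawn as `N#C[C@@H:1]([CH3:2])[CH2:12][CH:3]=[O:5]>>N#C[CH:1]=[CH2:2].[OH:5][CH:3]=[CH2:12]`, and the second reaction as `CC(N)[C:14](=O)[CH2:4][CH2:9][NH2:8]>>CC(N)[C:14](=O)[NH2:8].[CH2:4]=[CH2:9]`. Each arrow starts from a single molecule and ends at two, and that much can be checked by eye; everything beyond it stays open until the calculation has its say.

Take the first reaction and trust nothing in it that cannot be counted. Its reactant, `C[C@H](C#N)CC=O`, is an aldehyde that also bears a cyano group, and its labelled form is `N#C[C@@H:1]([CH3:2])[CH2:12][CH:3]=[O:5]`. C1 is the branching carbon: it holds one hydrogen, the cyano group, the methyl carbon C2 and the methylene carbon C12, four different neighbours, and the drawing marks its handedness. C12 links C1 to the aldehyde carbon C3, which holds one hydrogen and a double bond to O5. H2 is one of the three hydrogens on C2. Counted off the drawing, the molecule has seven hydrogens: one on C1, three on C2, two on C12 and one on C3. Every one of them sits on carbon, and O5 holds none.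

Now the changes, each checked against both sides of the arrow. O5-H2 forms: the aldehyde oxygen picks up a hydrogen from the methyl carbon. C2-H2 breaks, which takes that hydrogen off carbon. C1-C12 breaks, which cuts the chain between the branching carbon and the methylene carbon. C2-C1 rises to a double bond, C12-C3 rises to a double bond, and C3-O5 drops to a single bond. By the drawing, then, one bond forms and two break, while three others change their order. Follow the reacting atoms round and they close on themselves: H2, O5, C3, C12, C1, C2 and back to H2, so the transition state holds a ring of six atoms. What stands at the end that was absent at the start? An alkene, `N#C[CH:1]=[CH2:2]`, keeps the cyano group on C1, and an enol, `[OH:5][CH:3]=[CH2:12]`, carries the former H2 on O5. The aldehyde group has gone, and so has the handedness at C1.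

The level is ωB97M-V/def2-TZVP on geometries from B3LYP-D3(BJ)/def2-SVP in the gas phase throughout; each barrier is counted from the minimum at the reactant end of the path. Temperature 298.15 K; zero-point and thermal terms from a frequency calculation at B3LYP-D3(BJ)/def2-SVP. The first reaction's barrier in kcal/mol: electronic energy 61.7; with zero-point energy 57.4; enthalpy 57.0; free energy (harmonic, 1 atm) 58.3; free energy (low modes after Grimme, 1 M) 58.0.

The second reaction deserves the same suspicion. Its reactant, `CC(N)C(=O)CCN`, is a ketone with two amino groups, and its labelled form is `CC(N)[C:14](=O)[CH2:4][CH2:9][NH2:8]`. The carbonyl carbon C14 stands in the middle. On one side is a carbon that holds a methyl group, a hydrogen and an amino group, and that side carries no label. On the other side runs the chain C4, C9, N8: two methylene carbons ending in an amino group. The oxygen on C14 carries no label either, and it stays on C14 across the arrow. Counted the same way, the molecule has twelve hydrogens: three on the methyl group, one on the carbon beside it, two on each amino group, two on C4 and two on C9.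

Next, its bonds. C14-N8 forms, so the amino group moves onto the carbonyl carbon. C4-C14 breaks and C9-N8 breaks, which frees the two methylene carbons from both ends of their chain. C4-C9 rises to a double bond. One bond forms and two break, and the four atoms C14, C4, C9 and N8 close on themselves, so the transition state holds a ring of four atoms. The end holds an amide, `CC(N)[C:14](=O)[NH2:8]`, in which C14 holds N8 beside its oxygen, and ethene, `[CH2:4]=[CH2:9]`, built from C4 and C9. Each hydrogen stays on the atom that held it at the start.

For the second reaction, in kcal/mol: 61.0 in electronic energy, 58.6 with zero-point energy, 58.3 as an enthalpy, 59.8 as a free energy (harmonic, 1 atm), 59.2 as a free energy (low modes after Grimme, 1 M).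

Now set the two drawings next to each other and ask what they truly share. In each, one molecule goes in and two come out. In each, one bond forms and two break, and each ends with a new alkene. In each, a carbon-carbon bond of the chain is cut. They part in many ways too. The first reaction passes a hydrogen from carbon to oxygen, and the second reaction passes an amino group from one carbon to another. The first reaction uses up its carbonyl group, and the second reaction keeps one, which ends as part of the amide. The first reaction carries a cyano group, the second reaction two amino groups. The ring at the transition state has six atoms in the first reaction and four in the second reaction. The aldehyde and the ketone stand side by side on stated terms: one or more of the bonds that form or break in the first reaction end at a hydrogen atom, in the second reaction none does; both start from one molecule and end as more than one; the two are paired because their electronic barriers lie within 5.0 kcal/mol, their heavy atoms within three, they share no molecule and are not of one class.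

Moving the standard state from 1 atm to 1 M leaves both free-energy barriers as they are: in each reaction one species goes in and one saddle point comes out. The low modes' treatment after Grimme moves the first reaction's barrier by about -0.3 and the second's by about -0.5 kcal/mol in the last step, apart from the standard state.

The two barriers, within 1.0 kcal/mol of each other in electronic energy, lie 1.2 kcal/mol apart in free energy (low modes after Grimme, 1 M), the second reaction's the higher. Zero-point energy changes the first reaction's barrier less the second's by -1.9, the step to enthalpy by -0.1, the step to free energy by -0.2 and the last step by +0.3 kcal/mol: -1.9 kcal/mol in all, from +0.7 kcal/mol in electronic energy to -1.2 kcal/mol in free energy (low modes after Grimme, 1 M); a plus raises the first reaction's barrier against the second's. No other step moves the gap as far as zero-point energy does; among pairs of this kind (a hydrogen at the changing bonds in one reaction alone; both from one molecule to more than one) drawn as this one is, computed alike, in which one step leads at all, it is that step in 81 of every 100. With zero-point energy the first reaction's barrier changes by -4.3 and the second reaction's by -2.4 kcal/mol: the lower step, by 1.9 kcal/mol, is the first reaction's.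

C2-H2, the bond that breaks in the aldehyde, sits on the methyl group that hangs from C1, the carbon with the cyano group. In the calculation, the first reaction has seven modes above 2,500 cm-1 in the reactant and six at the saddle point; the second has twelve and twelve; in both the first count equals the number of bonds to hydrogen atoms; C2-H2, the one bond to hydrogen that breaks in the first reaction, stands beside one such mode that is missing at its saddle point; the second reaction has no bond to hydrogen that breaks and keeps every such mode. Taking the stretches of bonds to hydrogen apart from everything else, the first reaction's zero-point step has -3.5 from the modes above 2,500 cm-1 and -0.8 kcal/mol from all other modes together, the second's +0.3 and -2.7 kcal/mol: the part of the modes above 2,500 cm-1 is the lower in the first reaction, by 3.8 kcal/mol.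

The aldehyde hands a hydrogen from carbon to oxygen, and in this pair, as in 82 of 100 of its kind, the lower zero-point step is that of the reaction with a hydrogen among the atoms whose bonds form or break; here every pair of the kind is counted, whichever step leads, and only the two zero-point steps are compared. Stretches of bonds to hydrogen make up the modes above 2,500 cm-1; the first reaction's saddle point has one such stretch fewer than the reactant, that of the bond to hydrogen that breaks, and that stretch's zero-point energy comes off the barrier; the modes above 2,500 cm-1 put 3.8 kcal/mol between the two zero-point steps, and all other modes together take back 1.9 kcal/mol of it.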